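Notes to self, reading the drawing: `COC[C@@H]1[NH:7][CH2:3]1>>COC[C@@H]1[NH2+:7][CH-:3]1`. N7 carries one hydrogen; C3 is a methylene carbon with H3 as one of its two hydrogens; the ring carbon next to both, the stereocentre, carries a methoxymethyl group. Sorted by what happens to the bonds, this step stands with steps that start from one molecule, from two public data sets, recomputed at one level, in which likewise a hydrogen-nitrogen bond forms and a carbon-hydrogen bond breaks. The class takes in which changing bonds share an atom and leaves out all else in a structure; in size the members go up to 9 non-hydrogen atoms. The reactant `COC[C@H]1[CH2:3][NH:7]1` is a three-membered ring of one nitrogen and two carbons. In the side chain, a methylene links the ring carbon to the ether oxygen, and that oxygen bears a methyl group. N7 and C3 are direct neighbours in the ring, and H3 is the one atom that both changing bonds share. The reactant as drawn has no formal charge on any atom. C3-H3 breaks and N7-H3 forms in the same step. The product `COC[C@H]1[CH-:3][NH2+:7]1` is new in one bond, N7-H3: N7 now bears two hydrogens and a formal positive charge, and C3 bears one hydrogen and a formal negative charge. The two charges stand on neighbouring ring atoms, and the molecule as a whole is neutral. One level throughout, B3LYP-D3(BJ)/def2-SVP, gas phase, geometries and harmonic frequencies included; in this class one molecule passes through the saddle point; each barrier is taken from the minimum at the reactant end of the path. Zero-point energy is what a molecule's vibrations keep at absolute zero; a barrier takes in its change from starting point to saddle point. For this step the calculation gives 67.5 kcal/mol in electronic energy and 64.1 kcal/mol with zero-point energy: its correction is -3.4 kcal/mol. 197 steps of the class are counted: their median correction is -3.7 kcal/mol, and four of five run from -4.3 kcal/mol to -3.2 kcal/mol; this step's correction lies inside that range. Taking 3.7 kcal/mol off the electronic barrier of each of these steps gave the one with zero-point energy to within 0.6 kcal/mol in at least four cases in five: the margin to keep. What the median correction gives here, 63.8 kcal/mol, misses the computed 64.1 kcal/mol by 0.3 kcal/mol: inside the margin.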